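Both molecules carry a carbon-carbon-oxygen chain with cumulated double bonds, and the groups beside the reacting atoms are different. In `[O:1]=[C:9]=CBr` a bromine and a hydrogen stand on the carbon next to C9, and C9 is double-bonded to O1. In `CO[C:6](C)=[C:3]=O` C6 bears a methoxy group and a methyl group and is double-bonded to C3, which carries the remaining oxygen. Two bonds form: C6-C9 joins the carbon with those two groups to C9, and C3-O1 joins C3 to the oxygen of the bromine-bearing molecule. C6-C3 drops to a single bond. C9-O1 drops to a single bond. In the product `CO[C@@:6]1(C)[C:3](=O)[O:1]/[C:9]1=C\Br`, C6, C9, O1 and C3 make up a four-membered ring, with C9 double-bonded to the carbon that holds the bromine and C3 keeping its own carbonyl oxygen.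

As drawn, from left to right, this step is a [2+2] cycloaddition of two ketenes to a 4-alkylidene beta-lactone (the diketene type).

How high is the saddle point of this step? What reaction energy goes with it? And how far do these two numbers differ from one level to another on unchanged structures?

The saddle point and the minima on both sides were optimised at B3LYP-D3(BJ)/def2-SVP, and each other level here is a single point on those structures. For what comes next, the level is B3LYP-D3(BJ)/def2-SVP in the gas phase and the energies are given in electronic energy, unless something else is named; a barrier is counted from the separated molecules. For the joining of the two molecules the calculation finds a barrier of 6.5 kcal/mol in electronic energy above the separated molecules at B3LYP-D3(BJ)/def2-SVP in the gas phase. The step as a whole carries a -40.0 kcal/mol reaction energy in electronic energy between the separate, relaxed molecules of the two sides at B3LYP-D3(BJ)/def2-SVP in the gas phase.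

A second level comes next. Evaluated there, the saddle point has a barrier of 3.6 kcal/mol in electronic energy above the separated molecules at PBE0-D3(BJ)/def2-SVP//B3LYP-D3(BJ)/def2-SVP in the gas phase. The step carries a -47.8 kcal/mol reaction energy in electronic energy between the separate, relaxed molecules of the two sides at PBE0-D3(BJ)/def2-SVP//B3LYP-D3(BJ)/def2-SVP in the gas phase. As for the shift, in electronic energy in the gas phase, the change from B3LYP-D3(BJ)/def2-SVP to PBE0-D3(BJ)/def2-SVP//B3LYP-D3(BJ)/def2-SVP lowers the barrier, counted from the separated molecules, by 2.9 kcal/mol.

There remains a third level, again as a single point on the same structures. The saddle point now has a barrier of 8.4 kcal/mol in electronic energy above the separated molecules at ωB97X-D/def2-SVP//B3LYP-D3(BJ)/def2-SVP in the gas phase. For the step as a whole the calculation returns a -45.3 kcal/mol reaction energy in electronic energy between the separate, relaxed molecules of the two sides at ωB97X-D/def2-SVP//B3LYP-D3(BJ)/def2-SVP in the gas phase. As for the shift here, in electronic energy in the gas phase, the change from B3LYP-D3(BJ)/def2-SVP to ωB97X-D/def2-SVP//B3LYP-D3(BJ)/def2-SVP raises the barrier, counted from the separated molecules, by 1.9 kcal/mol.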